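The forecaster could see the drawn reaction, `C[C:2](=O)[CH2:8][CH:5](C)C#N>>C[C:2](=O)[C:5](C)(C#N)[CH3:8]`, with the list of bonds that change, the level and the medium. It could see no energy, no length and no bond order from the calculation.

What does the drawing itself say? In the reactant, C2 is the carbonyl carbon of an acetyl group and is bonded to the methylene carbon C8. Its neighbour C5 bears a methyl group, a cyano group and H5. In the product, C2 is bonded to C5, and C8 is a methyl carbon that carries the former H5. C5 then bears two methyl groups, the cyano group and the acetyl group. C8-H5 forms and C5-C2 forms, while C5-H5 breaks and C8-C2 breaks.

What barrier would a forecast put on this? The forecaster pictured the acetyl group and H5 crossing between C5 and C8 in opposite directions through a four-membered arrangement. The forecaster reasoned that breaking two sigma bonds and forming two through so cramped a geometry would be orbitally awkward. The forecaster expected that awkwardness to dominate the barrier. The forecaster thought the acetyl group would soften the cost, since C2 could accept electron density from the breaking C8-C2 bond. The cyano group on C5 should help as well, by stabilising the partial negative or radical character that C5 would acquire. From this it guessed a figure for the barrier.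

What would the saddle point look like? The forecaster judged the step to be roughly thermoneutral to mildly downhill, with a quaternary centre forming at C5. It concluded that the transition state should be balanced between the two ends. The forecaster guessed one distance for the forming C5-C2 bond and one for the breaking C5-H5 bond, and it expected a central transition state.

How much does the step cost? What follows is electronic energy at ωB97M-V/def2-TZVP on geometries from B3LYP-D3(BJ)/def2-SVP in the gas phase wherever nothing else is named, with each barrier counted from the minimum at the reactant end of the path. The calculation assigns the step a -0.8 kcal/mol reaction energy in electronic energy between the minima at the two ends of the path at ωB97M-V/def2-TZVP//B3LYP-D3(BJ)/def2-SVP in the gas phase. For the climb to the saddle point it gives a barrier of 96.6 kcal/mol in electronic energy above the minimum at the reactant end of the path at ωB97M-V/def2-TZVP//B3LYP-D3(BJ)/def2-SVP in the gas phase. The blind forecast of 68.0 kcal/mol for the barrier in electronic energy above the minimum at the reactant end of the path at ωB97M-V/def2-TZVP//B3LYP-D3(BJ)/def2-SVP in the gas phase lies 28.6 kcal/mol under the calculated value.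

What moves at the saddle point? The optimised structure carries a single imaginary frequency of 965i cm-1. Of the stretching of the four forming and breaking bonds in the imaginary mode, C5-H5 makes up 68%, and of the stretching of the four forming and breaking bonds in the imaginary mode, C8-H5 makes up 20%. Of the stretching of the four forming and breaking bonds in the imaginary mode, C5-C2 makes up 7%, and of the stretching of the four forming and breaking bonds in the imaginary mode, C8-C2 makes up 5%.

Where do the atoms stand at that point? The new carbon-carbon bond comes up for inspection now. The product end has C5-C2 measuring 1.56 Å at the product end of the path, and the saddle point has C5-C2 measuring 1.76 Å at the transition state. The forecast of 2.05 Å for C5-C2 is 0.29 Å longer than the calculated value.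

The next distance to ask about belongs to the departing hydrogen. The reactant end has C5-H5 measuring 1.10 Å at the reactant end of the path, and the saddle point has C5-H5 measuring 1.37 Å at the transition state. The forecast of 1.45 Å for C5-H5 is 0.08 Å longer than the calculated value and counts as a hit.

The remaining pair of bonds completes the picture of the ring, with C8-H5 measuring 1.21 Å and C8-C2 measuring 1.59 Å. Their values at the ends of the path are C8-H5 measuring 1.10 Å at the product end of the path and C8-C2 measuring 1.53 Å at the reactant end of the path.

The last question concerns the balance among the four bonds. Bond orders are Wiberg bond orders in the IAO basis and charges are IAO charges, at B3LYP-D3(BJ)/def2-SVP. How far has each bond come? The bond order of C8-H5 at the transition state, 0.53, and that of C5-C2, 0.56, are about the same, and the bond order of C5-H5 at the transition state, 0.32, is smaller than that of C8-C2, 0.77. C8-H5 has made 56% of its change in bond order at the transition state, and C5-C2 has made 62% of its change in bond order. C5-H5 has made 64% of its change in bond order, and C8-C2 has made 20% of its change in bond order. The four forming and breaking bonds have made 51% of their change in bond order on average. The calculation also assigns a synchronicity of 0.80 at the transition state. Along the path the bonds change in one stage. Turning to the look of the saddle point, the blind forecast that the transition state would be central holds: the saddle point is central.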